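The bonds to make and break, by atom label, can be read from the drawn step: `COC(=O)[N-:4]/[N+:5](C)=[N:1]/C.CC(=O)O[CH:8]=[CH2:3]>>COC(=O)[N:4]1[N:5](C)[N:1](C)[C@H:8](OC(C)=O)[CH2:3]1`. The step drawn here, read from left to right, is a 1,3-dipolar cycloaddition of an azimine to an alkene. On the left stand two molecules. The azimine `C/[N:1]=[N+:5](\C)[N-:4]C(=O)OC` is an open chain of three nitrogens, N4, N5 and N1. N4 carries the methoxycarbonyl group and the formal negative charge. N5, the middle atom of the chain, carries a methyl group and the formal positive charge, and N1 has a methyl group of its own. The partner is vinyl acetate, `[CH2:3]=[CH:8]OC(C)=O`: C8 is the alkene carbon that bears the acetoxy group and one hydrogen, and C3 is the methylene end. On the right stands one molecule, `COC(=O)[N:4]1[CH2:3][C@@H:8](OC(C)=O)[N:1](C)[N:5]1C`, and every atom of the left side appears in it. Two bonds form. N1-C8 is a new bond, joining the methyl-bearing end of the nitrogen chain to the acetoxy-bearing carbon. N4-C3 is a new bond too, joining the nitrogen with the methoxycarbonyl group to the methylene end. No bond breaks outright. N1-N5 drops to a single bond, and C8-C3 drops to a single bond. The formal charges on N4 and N5 are gone from the product. The product molecule holds a five-membered ring of three nitrogens and two carbons. C8 is a stereocentre in the drawn product, with one configuration given. For both reaction energies the reactant side's energy is taken off the product side's: a difference between the separate, relaxed molecules of the two sides; the class is one in which two molecules become one; a single level serves throughout, B3LYP-D3(BJ)/def2-SVP in the gas phase, for geometries and harmonic frequencies too. This step has an electronic reaction energy of -47.7 kcal/mol; with zero-point energy it stands at -43.2 kcal/mol: a correction of +4.5 kcal/mol. Zero-point energy is what vibrations hold even at absolute zero; where two molecules join, part of their translation and rotation turns into new vibrations, which add to the product side's zero-point energy. Across all classes, over 22,029 computed steps in which two molecules become one (none larger than 28 non-hydrogen atoms), the correction has a median of +4.5 kcal/mol, and four in five lie between +3.4 kcal/mol and +5.6 kcal/mol; where no class is known, add 4.5 kcal/mol to the electronic reaction energy and keep a margin of 1.1 kcal/mol. That count is mostly of cycloadditions, though, and a whole class of any kind can lie outside its margin. For the 232 steps counted in this class alone the correction has a median of +4.6 kcal/mol and spans +4.2 kcal/mol to +5.1 kcal/mol in four cases of five; this step's own correction lies inside that range. The class's rule gives a further step's reaction energy with zero-point energy as its electronic reaction energy plus 4.6 kcal/mol, give or take 0.5 kcal/mol, that range's farthest reach from its median; such a margin covers the correction alone and says nothing of how accurate either reaction energy is. For this step the coarser estimate, -43.2 kcal/mol, meets the computed value to the tenth. The class's rule yields -47.7 kcal/mol plus 4.6 kcal/mol, that is -43.1 kcal/mol, and leaves 0.1 kcal/mol to the computed -43.2 kcal/mol: inside the class's margin of 0.5 kcal/mol; here the coarser rule comes nearer.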